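`O=C1CC[N+:4](=[CH2:6])[N-:2]1.CC(=O)O[CH:5]=[CH2:1]>>CC(=O)O[C@H:5]1[CH2:6][N:4]2CCC(=O)[N:2]2[CH2:1]1`

`O=C1CC[N+:4](=[CH2:6])[N-:2]1.C1CC1[CH:5]=[CH2:1]>>O=C1CC[N:4]2[CH2:6][C@H:5](C3CC3)[CH2:1][N:2]12`

As drawn, from left to right, either reaction is a 1,3-dipolar cycloaddition of an azomethine imine to an alkene.

One change separates the two structures: the group on C5, acetoxy in the acetoxy member and cyclopropyl in the cyclopropyl member. Everything else in the drawings is shared. The azomethine imine is the same molecule in both, a five-membered ring with a carbonyl group and two methylene groups in it. Its remaining ring atoms are N2, which carries the formal minus charge and is bonded to the carbonyl carbon, and N4, which carries the formal plus charge and holds the exocyclic methylene carbon C6 by a double bond. The alkene has a terminal methylene carbon, C1, double-bonded to C5. Two bonds form: C6-C5 and N2-C1. No bond breaks as drawn; C6-N4 drops to a single bond, and C5-C1 drops to a single bond. The changed group sits directly on C5, an atom that gains a bond: through its oxygen in the acetoxy member, through a ring carbon in the cyclopropyl member. Each product is a neutral bicycle, two five-membered rings sharing the nitrogen-nitrogen bond. The carbonyl group stays in the old ring, and the group on C5 ends up on the new one.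

Either member's barrier starts from the separated molecules; the numbers compared are electronic energies in the gas phase; the geometries come from B3LYP-D3(BJ)/def2-SVP for both levels; two barriers that lie 1.0 kcal/mol or less apart count as too close to call.

At B3LYP/def2-SVP the barrier is 14.5 kcal/mol for the acetoxy member and 16.6 kcal/mol for the cyclopropyl member; between the two lies a gap of 2.1 kcal/mol, the acetoxy member being the lower.

The acetoxy member comes to a barrier of 5.7 kcal/mol at B3LYP-D3(BJ)/def2-SVP, the cyclopropyl member to one of 7.7 kcal/mol; between the two lies a gap of 2.0 kcal/mol, the acetoxy member being the lower.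

With the change of level the acetoxy member's barrier moves by -8.8 kcal/mol and the cyclopropyl member's by -8.9 kcal/mol; with its sign, as the cyclopropyl member's barrier less the acetoxy member's, the gap reads +2.1 kcal/mol and then +2.0 kcal/mol: a move of 0.1 kcal/mol.

Over 105 counted pairs, made of 134 reactions of this class, 9.3 kcal/mol is the median size of a barrier's move and 0.8 kcal/mol that of a gap's; eight of ten gaps move by 1.3 kcal/mol or less; where the gap is called at B3LYP/def2-SVP, in 74 pairs, the order holds at B3LYP-D3(BJ)/def2-SVP in 65, turns in none and is too close to call in 9; the class's count takes in this pair too.

As for a further pair of this class, carry the gap over from B3LYP/def2-SVP to B3LYP-D3(BJ)/def2-SVP unchanged and allow 1.3 kcal/mol, which covers eight cases of ten; a barrier by itself moves by 9.3 kcal/mol in the median, at least twice as far as a gap (0.8 kcal/mol); the 1.3 kcal/mol comes from the spread of the gaps' moves and says nothing of the error of either level.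

Here the gap moves by 0.1 kcal/mol, which is within the allowance of 1.3 kcal/mol; the pair's order holds: the acetoxy member has the lower barrier at B3LYP/def2-SVP and at B3LYP-D3(BJ)/def2-SVP.

How often such an estimate holds was counted on some computed cases of the class; for further cases it may hold less often.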